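Notes to self on this one. The sulfine `CC(C)/[CH:3]=[S+:6]/[O-:5]` has an isopropyl group and a hydrogen on C3, and C3 is double-bonded to S6, which carries a formal positive charge and is bonded to O5, which carries the formal negative charge. The alkene `C[C:4](C)=[CH:7]C(F)F` has two methyl groups on C4, and a hydrogen and a difluoromethyl group on C7. The whole step as drawn: `CC(C)/[CH:3]=[S+:6]/[O-:5].C[C:4](C)=[CH:7]C(F)F>>CC(C)[C@@H:3]1[S:6][O:5][C:4](C)(C)[C@H:7]1C(F)F`.

As drawn, from left to right, this step is a 1,3-dipolar cycloaddition of a sulfine (a thiocarbonyl oxide) to an alkene. This sulfine has two forms, and this step starts from the one with the larger group on carbon across from the oxygen; its barrier and reaction energy count from that form alone.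

Two bonds form. C3-C7 forms between the sulfine carbon and the alkene carbon bearing the difluoromethyl group. O5-C4 forms between the sulfine oxygen and the alkene carbon bearing the two methyl groups. C3-S6 drops to a single bond. C7-C4 drops to a single bond. The product `CC(C)[C@@H:3]1[S:6][O:5][C:4](C)(C)[C@H:7]1C(F)F` has a saturated ring of five atoms, in the order C3, S6, O5, C4, C7, and it carries no formal charges. Its C3 and C7 are drawn with defined configuration.

Each barrier stands above the separated molecules; a solvent model enters by single points alone, on the geometries optimised in the gas phase; one level serves throughout, B3LYP-D3(BJ)/def2-SVP, and the energies are electronic. This step has a barrier of 4.1 kcal/mol in the gas phase and one of 7.5 kcal/mol in a conductor-like polarizable continuum model of acetonitrile, a shift of +3.4 kcal/mol with the change of medium. In the class as counted, 492 steps, the median of the shifts is +2.5 kcal/mol, and +1.2 kcal/mol to +3.6 kcal/mol is the span of eight in ten; this step is one of the counted; it lies within that span. As for a further step of this class, to get the barrier in the conductor-like model of acetonitrile, add 2.5 kcal/mol to the one in the gas phase, plus or minus 1.3 kcal/mol, the farthest that the span runs from its median; the margin tells how well the one medium's barrier can stand in for the other's, nothing on the continuum model's accuracy; at 1.3 kcal/mol the margin is over half of the median's 2.5 kcal/mol: the rule says which way the barrier shifts rather than how far. On the present step 4.1 kcal/mol plus 2.5 kcal/mol comes out at 6.6 kcal/mol, and the calculation in the conductor-like model of acetonitrile has 7.5 kcal/mol, a distance of 0.9 kcal/mol, inside the margin; had nothing been added, 3.4 kcal/mol would lie between the two. The def2-SVP basis is too small for the bonds of oxidised sulfur. With the geometries unchanged, a better level, ωB97M-V/def2-TZVP, gives this step a gas-phase barrier of 16.1 kcal/mol.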